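At the reactant end of the path, before any bond has started to change, two separate molecules are present, and the reaction as drawn is `O=c1o[cH:6][c:1](C(F)(F)F)[cH:7][cH:9]1.c1coc([C:8]#[CH:5])n1>>O=C1O[C@@H:6]2[C:1](C(F)(F)F)=[CH:7][C@H:9]1[CH:5]=[C:8]2c1ncco1`. As drawn, from left to right, this step is a Diels-Alder reaction of a 2-pyrone with an alkyne. The pyrone is a six-membered ring of five carbon atoms and one oxygen atom, and one of those carbon atoms carries a carbonyl oxygen. Going round the ring from the ring oxygen, the atoms are C6, C1, C7, C9 and the carbonyl carbon, which closes back onto the ring oxygen. Written with localised bonds, the ring has its two carbon-carbon double bonds at C1-C6 and C9-C7. C6 bears a hydrogen and is bonded directly to the ring oxygen. C9 also bears a hydrogen, and one of its ring neighbours is the carbonyl carbon. C1 is next to C6 and carries the trifluoromethyl group, while C7, between C1 and C9, bears a hydrogen. The alkyne is terminal: C5 bears a hydrogen, and C8 carries an oxazole ring, attached through the ring carbon that lies between that ring's oxygen and nitrogen.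

Two new bonds form between the molecules. C9-C5 joins the hydrogen-bearing end of the alkyne to the pyrone carbon beside the carbonyl group, and C6-C8 joins the oxazole-bearing alkyne carbon to the pyrone carbon beside the ring oxygen. No bond breaks as drawn, and the carbonyl carbon and the ring oxygen stay as they are. Within the pyrone, C1-C6 drops to a single bond, C9-C7 drops to a single bond, and C7-C1 rises to a double bond. C5-C8, a triple bond in the alkyne, is a double bond in the product. That product is `O=C1O[C@H:6]2[C:8](c3ncco3)=[CH:5][C@@H:9]1[CH:7]=[C:1]2C(F)(F)F`, a bicyclic compound with C6 and C9 as its bridgeheads, each still bearing its hydrogen. Three bridges of two atoms each link them: the ring oxygen with the carbonyl carbon, C1 with C7, and C8 with C5. The trifluoromethyl group remains on C1 and the oxazole ring on C8, and both of these substituted carbons are bonded to C6. C7 and C5 each bear a hydrogen, and both are bonded to C9.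

Energies are electronic, at B3LYP-D3(BJ)/def2-SVP in the gas phase, counted from the complex of the two partners; how far a bond has come means the share made of its change in Wiberg bond order between the path's two ends. 23.8 kcal/mol up to the saddle point, -34.7 kcal/mol from end to end of the path. The saddle point has C9-C5 at 2.26 Å (bond order 0.32) and C6-C8 at 2.21 Å (bond order 0.32). The 157 steps of its class, computed alike, have a median of 33% for how far the two forming bonds have come at the saddle point, and eight of ten lie between 31% and 35%; here it is 32% on the mean: this step lies at the lower edge of that span, within a point of its end. These steps split at their median reaction energy, -31.9 kcal/mol: the more downhill half has its saddle points at a median of 32%, the other half at 34%: in this class the bonds have come less far at the saddle points of the more downhill steps; this step is of the more downhill half. Taken class by class, 154 classes computed alike: the classes' saddle points lie at a median of 26% in the third with the most downhill median reaction energies (-108.0 kcal/mol to -35.0 kcal/mol), 39% in the middle third, 51% in the third at the uphill end (-10.0 kcal/mol to +38.3 kcal/mol); this step's class, at -31.9 kcal/mol, belongs to the middle third; for related steps textbooks know this direction, the more downhill the earlier the saddle point, as the Hammond postulate. On a next step of this step's class allow for 2 points to either side of the class's median: eight of ten or more of its steps lie within that; less far the more downhill that next step is.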